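`C[C:1]1(C)[C:2](=O)[N:9]1[C:7](N)=O`

Two methyl groups sit on C1, a carbonyl oxygen sits on C2, and the ring nitrogen N9 carries a carbamoyl group, made up of C7 with its oxygen and its amino group: `C[C:1]1(C)[C:2](=O)[N:9]1[C:7](N)=O>>C[C:1](C)([C:7](N)=O)[N:9]=[C:2]=O`. A class here gathers steps in which the same bonds change; in this step a carbon-carbon bond forms, a carbon-carbon bond breaks, a carbon-nitrogen bond breaks and a carbon-nitrogen single bond becomes a double bond; its fellow members are steps that start from one molecule, from two public data sets, recomputed here. In the steps of one class the same bonds change and the same ones share an atom; the members have at most 10 non-hydrogen atoms. The starting material is a three-membered lactam: C1, C2 and N9 make up the ring, and C2 is its carbonyl carbon. N9 has no hydrogen; its three bonds go to C1, C2 and C7. C1 has no hydrogen either, and its four bonds go to the two methyl groups, C2 and N9. C7 lies outside the ring, as the central carbon of a urea unit that joins N9 to the amino group. In the step, the carbamoyl group passes from N9 to C1: N9-C7 breaks and C1-C7 forms. The ring opens at C1-C2, which breaks, and N9-C2 rises to a double bond. At the saddle point the reacting atoms form a ring of four atoms. The product, `C[C:1](C)([N:9]=[C:2]=O)[C:7](N)=O`, is open-chain: C1 now bears a primary amide and the nitrogen of an isocyanate group, N9, doubly bonded to C2. Electronic energies in the gas phase, barriers from the minimum at the reactant end of the path; both levels on geometries from B3LYP-D3(BJ)/def2-SVP. At B3LYP/def2-SVP this step's barrier is 65.3 kcal/mol, at B3LYP-D3(BJ)/def2-SVP 64.0 kcal/mol: a move by -1.3 kcal/mol. The 162 steps of its class computed alike show -0.6 kcal/mol in the median for that change, eight of ten between -1.7 kcal/mol and +0.2 kcal/mol: this step lies inside that span. Here the allowance outweighs the class's median move, -0.6 kcal/mol; what carries over to a next step computed alike is the barrier at B3LYP/def2-SVP plus the class's median, with an allowance of 1.1 kcal/mol, as an estimate of the barrier at B3LYP-D3(BJ)/def2-SVP: in the class itself that held for eight of ten or more of the steps. With nothing added this step's barriers at B3LYP/def2-SVP and at B3LYP-D3(BJ)/def2-SVP lie 1.3 kcal/mol apart; the sum with the median, 64.7 kcal/mol, is 0.7 kcal/mol off, within the allowance. This step is one of the 162 steps counted.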